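At the saddle point of `N#CC/[CH:9]=[S+:2]/[O-:8].CC(C)(C)[C:1]#[CH:3]>>CC(C)(C)[C:1]1=[CH:3][C@H:9](CC#N)[S:2][O:8]1`, the reacting atoms form a ring of five atoms, and every bond that changes in this step lies within it. On the left side, one partner is a chain of three atoms: C9 carries one hydrogen and a cyanomethyl group and is doubly bonded to S2, and S2 is singly bonded to O8. As drawn, S2 bears a formal positive charge and O8 a formal negative charge. The other partner is a terminal alkyne: C1 carries a tert-butyl group, C3 carries one hydrogen, and a triple bond joins the two carbons.

On the right side, C9 is bonded to C3 and O8 is bonded to C1, so the chain and the alkyne close a five-membered ring in the product. The drawing thus fixes the orientation of the partners: the carbon end of the chain meets the hydrogen-bearing alkyne carbon, and the oxygen end meets the carbon that carries the tert-butyl group. C9-C3 forms and O8-C1 forms in the same step. C9-S2 drops to a single bond, which leaves S2 linked to C9 and O8 through single bonds. C3-C1 drops to a double bond, the sole double bond of the product ring. S2-O8 is drawn as a single bond on both sides. The formal charges on S2 and O8 are absent from the product as drawn. C9 now bears a hydrogen, the cyanomethyl group, C3 and S2, and it is drawn with a defined configuration. The cyano group and the tert-butyl group stand outside the ring, each unchanged.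

Energies are electronic, at B3LYP-D3(BJ)/def2-SVP; the barrier is counted from the complex of the two partners; each number in a solvent rests on single points at the gas-phase geometries and is set against the gas phase; 0.5 kcal/mol or less counts as about the same. The step carries, in the calculation, a barrier of 16.1 kcal/mol in the gas phase. In the conductor-like model acetonitrile raises the barrier by 1.6 kcal/mol and toluene raises it by 0.9 kcal/mol. In SMD acetonitrile raises the barrier by 1.3 kcal/mol and toluene raises it by 0.5 kcal/mol: the second counts as about the same as in the gas phase. The conductor-like model and SMD lie within 0.5 kcal/mol of each other in the barrier, for each solvent. Charges are IAO charges. The labelled atoms are C1 and C3, the two alkyne carbons, and C9, S2 and O8 of the chain; at them C9-C3 and O8-C1 form, C9-S2 drops to a single bond and C3-C1 drops to a double bond. At the transition state the labelled atoms bear 0.31 e less charge, signs aside, than at the reactant end of the path. Take 100 steps computed alike whose labelled atoms bear over 0.10 e less charge, signs aside, at the transition state: acetonitrile in the conductor-like model lowers the barrier in 31 of them, leaves it about the same in 35 and raises it in 34; this step is among the 34 with the higher barrier; in SMD acetonitrile raises this step's barrier. With the geometries unchanged, a better level, ωB97M-V/def2-TZVP, gives this step a gas-phase barrier of 23.7 kcal/mol.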